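What sits on the reacting atoms, before anyone computes anything? Start with the nitrile oxide `Clc1cccc([C:4]#[N+:8][O-:2])c1`. Its three-atom chain runs C4, N8, O2: C4 is triple-bonded to N8, N8 bears a formal plus charge, and O2 bears a formal minus charge. C4 also carries the aryl ring, a phenyl ring with a chlorine at the meta position. O2 carries no group at all. The partner is `C1CC1[C:3]#[CH:5]`. Its triple bond joins C3 and C5: C3 carries the cyclopropyl ring and C5 carries a hydrogen.

What has to be known next is how the two ends of one molecule can meet the two ends of the other, and the drawings allow two pairings. One pairing is the substituted carbon at oxygen path, `Clc1cccc([C:4]#[N+:8][O-:2])c1.C1CC1[C:3]#[CH:5]>>Clc1cccc(-[c:4]2[n:8][o:2][c:3](C3CC3)[cH:5]2)c1`. There C4-C5 forms and O2-C3 forms, which leaves the cyclopropyl ring on the ring carbon bonded to O2. The other pairing is the substituted carbon at carbon path, `Clc1cccc([C:4]#[N+:8][O-:2])c1.C1CC1[C:3]#[CH:5]>>Clc1cccc(-[c:4]2[n:8][o:2][cH:5][c:3]2C2CC2)c1`. There C4-C3 forms and O2-C5 forms, which leaves the cyclopropyl ring on the ring carbon next to the one bearing the aryl group. Each product holds a five-membered ring built from C4, N8, O2, C3 and C5.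

Is there any ground for choosing between the pairings from the drawings alone? The forecaster reasoned that C4 would be the electrophilic end of the nitrile oxide and would seek the nucleophilic end of the alkyne, taken to be C5. It thought that the cyclopropyl group would strengthen this polarization through its bent bonds. It reasoned that a bond from C4 to C3 would put the cyclopropyl group beside the chlorophenyl ring, while unsubstituted O2 would tolerate C3 easily. The forecaster expected that the substituted carbon at oxygen path would have the lower barrier.

Unless something else is named, barriers are counted from the separated molecules and given in electronic energy, in the gas phase, at ωB97M-V/def2-TZVP//B3LYP-D3(BJ)/def2-SVP. The blind forecast that the substituted carbon at oxygen path would have the lower barrier does not hold: the barrier in electronic energy above the separated molecules at ωB97M-V/def2-TZVP//B3LYP-D3(BJ)/def2-SVP in the gas phase on the substituted carbon at oxygen path, 14.6 kcal/mol, and that on the substituted carbon at carbon path, 15.4 kcal/mol, are about the same.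

A barrier alone says nothing of what the atoms are doing, and the two saddle points still need a look. What do they have in common? At each transition state the reacting atoms form a ring of five atoms. How long are the new contacts? On the fork that joins C3 to oxygen, the optimised structure has 2.20 Å for C4-C5 and 2.45 Å for O2-C3 at the transition state of the substituted carbon at oxygen path.

How much bond stands behind such distances? That question needs bond orders, and bond orders are Wiberg bond orders in the IAO basis, at B3LYP-D3(BJ)/def2-SVP. C4-C5 has made 22% of its change in bond order at the transition state of the substituted carbon at oxygen path, and O2-C3 has made 14% of its change in bond order.

The same two questions go to the other fork, the one that joins C3 to C4. Its optimised structure has 2.25 Å for C4-C3 and 2.26 Å for O2-C5 at the transition state of the substituted carbon at carbon path. C4-C3 has made 22% of its change in bond order, and O2-C5 has made 19% of its change in bond order. Does one new bond of this pair outrun its partner? At the transition state of the substituted carbon at carbon path, C4-C3 and O2-C5 are about equally far along. And where on the reaction coordinate do the two saddle points stand? The transition state is early in both paths.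

Can the gap between the two barriers carry a verdict? The barrier in electronic energy above the separated molecules at ωB97M-V/def2-TZVP//B3LYP-D3(BJ)/def2-SVP in the gas phase of the substituted carbon at carbon path and that of the substituted carbon at oxygen path lie 0.8 kcal/mol apart, which counts as about the same. The substituted carbon at oxygen path and the substituted carbon at carbon path lie too close to name a winner.

Do the two products differ in energy? The reaction energy in electronic energy between the separate, relaxed molecules of the two sides at ωB97M-V/def2-TZVP//B3LYP-D3(BJ)/def2-SVP in the gas phase on the substituted carbon at oxygen path, -87.2 kcal/mol, is lower than that on the substituted carbon at carbon path, -83.3 kcal/mol. One check remains open: what do the barriers look like at the level used for the geometries? The barrier in electronic energy above the separated molecules at B3LYP-D3(BJ)/def2-SVP in the gas phase on the substituted carbon at carbon path, 11.3 kcal/mol, is higher than that on the substituted carbon at oxygen path, 10.2 kcal/mol.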